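Look at the drawing before anything else: `Clc1ccc([CH:3]=[N+:4]=[N-:1])cc1.COC(OC)[C:5]#[CH:8]>>COC(OC)[C:5]1=[CH:8][C@@H:3](c2ccc(Cl)cc2)[N:4]=[N:1]1`. C3 carries a hydrogen and a para-chlorophenyl ring. C8 carries only a hydrogen, and its neighbour C5 carries the dimethoxymethyl group. The step drawn here, read from left to right, is a 1,3-dipolar cycloaddition of a diazo compound to an alkyne. Partner A is `[N-:1]=[N+:4]=[CH:3]c1ccc(Cl)cc1`, which bears N1, C3 and N4, and partner B is `[CH:8]#[C:5]C(OC)OC`, which bears C5 and C8.

Which bonds have to form? Two of them, C3-C8 and N1-C5, and these close a ring. Count the product ring and you get five atoms: C3, N4, N1, C5 and C8. C3-N4 drops to a single bond, and the triple bond C8-C5 ends as a double bond.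

What would you guess from the structures alone? The forecaster reasoned that C3 would be the main nucleophilic end of the dipole and that C8 would be the better acceptor. It concluded that C3-C8 should therefore be further along than N1-C5 at the transition state and be the shorter of the two. The forecaster expected N1-C5 to lag because the group on C5 should stand in its way and because C5 should be the weaker acceptor. For the barrier, the forecaster reasoned that the dimethoxymethyl group would withdraw only mildly and would not conjugate with the triple bond. It also thought that the chlorophenyl ring would stabilise the dipole slightly.

Now move to the transition state. How far apart are the reacting atoms there? The optimised structure has lengths of 2.22 Å for C3-C8 and 2.29 Å for N1-C5 at the transition state. The forecast of 2.25 Å for C3-C8 came out 0.03 Å too long, which counts as a hit. The forecast of 2.55 Å for N1-C5 came out 0.26 Å too long. For scale, look at C3-C8 at 1.50 Å at the product end of the path and N1-C5 at 1.44 Å.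

How far has each bond come? Charges are IAO charges and bond orders are Wiberg bond orders in the IAO basis, at B3LYP-D3(BJ)/def2-SVP. C3-C8 stands at 30% of its change in bond order at the transition state, and N1-C5 stands at 23% of its change in bond order. The blind forecast that C3-C8 would be further along than N1-C5 at the transition state has the numbers leaning in its favour: they put C3-C8 ahead, though not by enough on every measure for a firm call. What about the bonds already there? You find a bond order of 1.26 for C3-N4 at the transition state, a bond order of 2.56 for C8-C5 and a bond order of 2.29 for N1-N4. Where does that leave you between reactant and product? This is an early transition state, and the path runs in one stage.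

Which partner gives electrons? Partner A has given up 0.10 e of charge at the transition state, and partner B has taken up 0.10 e of charge at the transition state. Now the frontier orbitals: the gap from the HOMO of partner B to the LUMO of partner A at B3LYP-D3(BJ)/def2-SVP, 5.6 eV, is smaller than the gap from the HOMO of partner A to the LUMO of partner B at B3LYP-D3(BJ)/def2-SVP, 6.4 eV.

How high is the climb? Unless something else is named, barriers are counted from the separated molecules and given in enthalpy, in the gas phase, at ωB97X-D/def2-TZVP//B3LYP-D3(BJ)/def2-SVP. The calculation gives a barrier that comes to 17.4 kcal/mol in enthalpy above the separated molecules at ωB97X-D/def2-TZVP//B3LYP-D3(BJ)/def2-SVP in the gas phase. The blind forecast of 14.0 kcal/mol for the barrier in enthalpy above the separated molecules at ωB97X-D/def2-TZVP//B3LYP-D3(BJ)/def2-SVP in the gas phase came out 3.4 kcal/mol too low. And where does the step end? The calculation closes it with a reaction energy that comes to -49.6 kcal/mol in enthalpy between the separate, relaxed molecules of the two sides at ωB97X-D/def2-TZVP//B3LYP-D3(BJ)/def2-SVP in the gas phase.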